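In the nitrile oxide `CC(=O)[C:3]#[N+:5][O-:9]`, C3 carries an acetyl group through its carbonyl carbon and is joined by a triple bond to N5, which bears a formal positive charge. N5 in turn holds O9, which bears a formal negative charge. In the alkyne `COc1ccc(C[C:4]#[CH:8])cc1`, C4 and C8 share the triple bond. C8 is the terminal carbon and carries one hydrogen. C4 carries a methylene group, which links the alkyne to a benzene ring with a methoxy group para to the point of attachment. The reaction as drawn is `CC(=O)[C:3]#[N+:5][O-:9].COc1ccc(C[C:4]#[CH:8])cc1>>COc1ccc(C[c:4]2[c:3](C(C)=O)[n:5][o:9][cH:8]2)cc1`. As drawn, from left to right, this step is a 1,3-dipolar cycloaddition of a nitrile oxide to an alkyne.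

The two ends of the chain C3, N5, O9 meet the two carbons of the alkyne. C3-C4 forms between the carbon bearing the acetyl group and the carbon bearing the methylene group. O9-C8 forms between the oxygen and the terminal carbon. Two bonds form in this step, and neither of them joins atoms of the same reactant. Written with localised bonds, the ring has C3-N5 as a double bond, so C3-N5 drops to a double bond, and C4-C8 likewise drops to a double bond. At the saddle point the reacting atoms C3, C4, C8, O9 and N5 form a ring of five atoms. The product `COc1ccc(C[c:4]2[cH:8][o:9][n:5][c:3]2C(C)=O)cc1` holds a new five-membered ring, in which N5 and O9 now bear no formal charge, C3 bears the acetyl group, C4 bears the methylene group with its methoxy-substituted benzene ring, and C8 keeps its hydrogen.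

Both barriers are electronic energies in the gas phase, counted from the separated molecules, on geometries from B3LYP-D3(BJ)/def2-SVP. The barrier of this step: 17.2 kcal/mol at B3LYP/def2-SVP; 6.6 kcal/mol at B3LYP-D3(BJ)/def2-SVP; the move, -10.6 kcal/mol. Its class, 111 steps computed alike, has a median of -6.8 kcal/mol for that change, with eight of ten from -8.5 kcal/mol to -5.2 kcal/mol: this step lies under the lower end of that span. In eight of ten or more of these steps the class's median, added to the barrier at B3LYP/def2-SVP, gave the barrier at B3LYP-D3(BJ)/def2-SVP to within 1.7 kcal/mol: on a next step of the class computed alike allow for that much. This step's own sum, 10.4 kcal/mol, misses its barrier at B3LYP-D3(BJ)/def2-SVP by 3.8 kcal/mol: more than the allowance; taken as it is, the barrier at B3LYP/def2-SVP misses that at B3LYP-D3(BJ)/def2-SVP by 10.6 kcal/mol; this step is itself among the 111 steps counted.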